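`C=CC[N+:7](=[CH2:8])[O-:4].C[C:9]#[C:5]Br`

What happens to the bonds C8-C9, O4-C5, C8-N7 and C9-C5 in `C=CC[N+:7](=[CH2:8])[O-:4].C[C:9]#[C:5]Br>>C=CC[N:7]1[CH2:8][C:9](C)=[C:5](Br)[O:4]1`?

The step drawn here, read from left to right, is a 1,3-dipolar cycloaddition of a nitrone to an alkyne.

C8-C9 and O4-C5 are the two bonds to make, and both are new. C8-N7 drops to a single bond. The triple bond C9-C5 becomes a double bond in the product. One reactant is the nitrone: N7 carries a formal positive charge, an allyl group, a double bond to the methylene carbon C8 and a single bond to O4, and O4 carries a formal negative charge. The other reactant is propyne with bromine on its end carbon: C5 bears the bromine and C9 bears the methyl group. The new bonds join the methyl-bearing C9 to C8 and the bromine-bearing C5 to O4. The product has a five-membered ring running N7, C8, C9, C5, O4, and N7 and O4 carry formal charges of zero there.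

Every barrier here is an electronic energy at B3LYP-D3(BJ)/def2-SVP; a barrier is counted from the separated molecules; no structure was relaxed in a solvent model: each such model acts on the gas-phase geometries as they are. For this step a barrier of 9.5 kcal/mol in the gas phase stands beside one of 11.6 kcal/mol in a conductor-like polarizable continuum model of acetonitrile; that makes a shift of +2.1 kcal/mol. Among the steps counted for the class, 473 in all, this change of medium moves the barrier by +3.8 kcal/mol in the median; +2.3 kcal/mol to +5.1 kcal/mol covers eight of ten steps; this step is one of the counted; it lies below that span. For a further step that belongs to this class, its barrier in the gas phase plus 3.8 kcal/mol stands for the one in the conductor-like model of acetonitrile, the margin being 1.5 kcal/mol, the farthest that the span runs from its median; the margin tells how well the one medium's barrier can stand in for the other's, nothing on the continuum model's accuracy. On the present step 9.5 kcal/mol plus 3.8 kcal/mol comes out at 13.3 kcal/mol; computed in the conductor-like model of acetonitrile, the barrier is 11.6 kcal/mol; the two lie 1.7 kcal/mol apart, outside the margin; the barrier in the gas phase, left as it is, lies 2.1 kcal/mol from the value computed in the conductor-like model of acetonitrile.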